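The bonds that have to be made and broken carry their atom labels in the reaction `C[C:7](O)=[O:2].N[CH:9](O)O>>C[C:7](O)([OH:2])[C:9](N)(O)O`. A class here gathers steps in which the same bonds change; in this step a carbon-carbon bond forms, a hydrogen-oxygen bond forms, a carbon-hydrogen bond breaks and a carbon-oxygen double bond becomes a single bond; its fellow members are steps that start from two molecules, from a public data set, recomputed here. The class takes in which changing bonds share an atom and leaves out all else in a structure; in size the members go up to 10 non-hydrogen atoms. One molecule is acetic acid, whose carboxyl carbon C7 bears a methyl group, a hydroxyl group and the doubly bonded oxygen O2, three neighbours in all. The other is aminomethanediol, built on the single carbon C9, which bears an amino group, two hydroxyl groups and the hydrogen H9, four neighbours in all. Both molecules are neutral as drawn, and neither contains a ring. Acetic acid contributes C7 and O2 to the change, and aminomethanediol contributes C9 and H9. Two bonds form and one breaks. C9-C7 forms between the two carbons, H9-O2 forms at the oxygen of the carbonyl group, and C9-H9 breaks. C7-O2 drops to a single bond in the same step. At the saddle point the reacting atoms C7, O2, H9 and C9 form a ring of four atoms. The product is a single molecule with the new bonds C9-C7 and H9-O2: C7 now has four neighbours, namely the methyl group, two hydroxyl groups and C9, while C9 bears the amino group, two hydroxyl groups and C7. The two barriers told here count from the separated molecules; in this class two molecules meet at the saddle point; all at B3LYP-D3(BJ)/def2-SVP, geometries and harmonic frequencies too, as ideal gases at 298.15 K and 1 atm each. Three terms lead from the electronic barrier to the free energy of activation: zero-point energy, thermal enthalpy, and minus the temperature times the entropy, each as a change. In free energy the barrier of this step reads 84.8 kcal/mol, in electronic energy 75.9 kcal/mol: they differ by the correction, +8.9 kcal/mol. +12.4 kcal/mol is the entropy term by itself: where two molecules moved and turned freely, one unit does so at the saddle point, and the rest has become vibration. In the 86 steps counted for this class the median correction is +9.3 kcal/mol, four in five from +7.4 kcal/mol to +10.7 kcal/mol; this step's correction lies inside that range. With only the electronic barrier of a further step in hand: add 9.3 kcal/mol, keep 1.9 kcal/mol as margin; at least four of five counted steps lay inside. Here: 85.2 kcal/mol by the sum, 84.8 kcal/mol by the calculation: 0.4 kcal/mol apart, inside the margin.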